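`O=[N+]([O-])c1ccc(/[CH:2]=[S+:7]/[O-:3])cc1.FC(F)(F)[C:1]#[CH:8]`

Two bonds to make: C2-C8 forms between C2, the carbon carrying the aryl ring, and C8, the terminal carbon of the triple bond, and O3-C1 forms between the oxygen O3 and C1, the alkyne carbon carrying the trifluoromethyl group. Nothing breaks outright. C2-S7 drops to a single bond, and C8-C1, drawn triple in the alkyne, is drawn double in the product.

Now the molecules, so I can find these atoms again later. The sulfur compound is `O=[N+]([O-])c1ccc(/[CH:2]=[S+:7]/[O-:3])cc1`. Its chain runs C2, S7, O3: carbon doubly bonded to sulfur, and sulfur singly bonded to oxygen as drawn, with a formal plus on S7 and a formal minus on O3. C2 carries one hydrogen and a phenyl ring, and that ring has a nitro group para to C2. The partner is trifluoropropyne, `FC(F)(F)[C:1]#[CH:8]`. Its C8 carries one hydrogen, and its C1 carries the trifluoromethyl group.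

The product is `O=[N+]([O-])c1ccc([C@H:2]2[S:7][O:3][C:1](C(F)(F)F)=[CH:8]2)cc1`, neutral as drawn, with no formal charge left on S7 or O3. It has a five-membered ring, and going round it gives C2, S7, O3, C1, C8 and back to C2. Sulfur and oxygen are neighbours in that ring. C2 now has four different partners: its hydrogen, the nitrophenyl ring, S7 and C8, which makes it a stereocentre as drawn. The nitrophenyl ring stays on C2. The trifluoromethyl group stays on C1, which now sits between O3 and the ring's double bond. C8 keeps its hydrogen and is the other alkene carbon of the ring, bonded to C2.

This reaction's class has a card, which rests on 44 reactions of our own computing; each is, as drawn, a 1,3-dipolar cycloaddition of a sulfine (a thiocarbonyl oxide) to an alkyne, and has a path that joins its two ends; all of them are computed here along the path that bonds the substituted carbon of the alkyne to the oxygen end of the dipole, and vary in the group trans to the oxygen on the thiocarbonyl S-oxide's hydrogen-bearing carbon and in the group on the triple bond; the card was counted without this reaction, of which the same holds. A barrier counts from the separated molecules; all energies are electronic, at ωB97M-V/def2-TZVP//B3LYP-D3(BJ)/def2-SVP in the gas phase. On the card the middle eight tenths of the barriers run from 15.9 kcal/mol to 20.4 kcal/mol, around a median of 17.9 kcal/mol: that median is the estimate for this reaction. Tried on its own members, each left out in turn, the median of the others misses the calculated barrier by 1.3 kcal/mol on the mean; 75% of these estimates lie within two kcal/mol. Calculated, this reaction's barrier is 17.7 kcal/mol. Against the card's middle eight tenths this barrier lies inside the span. At 0.2 kcal/mol too high, the estimate's miss is smaller than the card's mean error of 1.3 kcal/mol. At the saddle point, C2-C8: between 2.06 Å and 2.24 Å in eight of ten of the card's reactions, 2.10 Å in their median, which is the estimate, 2.24 Å in the calculation, 0.14 Å apart; O3-C1: between 2.13 Å and 2.42 Å in eight of ten of the card's reactions, 2.36 Å in their median, which is the estimate, 2.10 Å in the calculation, 0.26 Å apart. Which of the two forming bonds is the longer, the estimate has wrong: it says O3-C1, the calculation C2-C8. As judged by how far its bonds have changed, the saddle point is early.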